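`COc1ccccc1[C:6]1=[CH:9][C@@H:5](C)[C:7](=[O:2])[CH2:1]1`

A methyl group sits on C5, an ortho-methoxyphenyl group sits on C6, and C7 is the carbonyl carbon, flanked by C5 and the methylene carbon C1, in the reaction `COc1ccccc1[C:6]1=[CH:9][C@@H:5](C)[C:7](=[O:2])[CH2:1]1>>COc1ccccc1[C:6](/[CH:9]=[CH:5]\C)=[CH2:1].[C-:7]#[O+:2]`. The reactant is a five-membered cyclic ketone with one double bond in the ring. That double bond joins C6 to C9, so the aryl group stands on an alkene carbon, and C9 bears one hydrogen. C5 bears one hydrogen besides the methyl group and is the one stereocentre of the reactant. The ketone carbon C7 has exactly two carbon neighbours, C5 and C1, and both of its ring bonds are lost in this step: C5-C7 breaks and C1-C7 breaks. C7 leaves with O2 as carbon monoxide, and the four remaining ring atoms stay linked as an open chain running C1, C6, C9, C5. C1 and C5 are the two ends of that chain. C6-C1 rises to a double bond and C5-C9 rises to a double bond, while C9-C6 drops to a single bond. The product is therefore a diene with a terminal methylene at C1, the aryl group on the inner carbon C6 and the methyl group on the other end, C5. C5 is now a doubly bonded carbon, so the stereocentre is gone, and the C5-C9 double bond is drawn with C6 and the methyl group cis. C7-O2 rises to a triple bond in carbon monoxide, drawn with a formal negative charge on C7 and a formal positive charge on O2. One molecule thus gives two, and every hydrogen stays on the carbon that bore it.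

No structure was relaxed in a solvent: each number there rests on single points at the gas-phase geometries and is set against the gas phase; energies are electronic, at B3LYP-D3(BJ)/def2-SVP, the barrier counted from the minimum at the reactant end of the path; 0.5 kcal/mol or less counts as about the same. For this loss of carbon monoxide the calculation gives a barrier of 59.3 kcal/mol in the gas phase. In the conductor-like model acetonitrile raises the barrier by 1.8 kcal/mol and toluene raises it by 1.0 kcal/mol. In SMD acetonitrile raises the barrier by 3.2 kcal/mol and toluene raises it by 2.5 kcal/mol. For toluene SMD leaves the barrier 1.5 kcal/mol above the conductor-like model's, the larger of the two gaps between the models. By charge is meant the IAO charge. The labelled atoms are the ring atoms C1, C5, C6, C7 and C9 and the carbonyl oxygen O2; at them C5-C7 and C1-C7 break, C5-C9 and C6-C1 rise to double bonds, C9-C6 drops to a single bond and C7-O2 rises to a triple bond. The labelled atoms bear 0.43 e less charge, whatever its sign, at the transition state than at the reactant end of the path. Of every 100 steps computed alike whose labelled atoms bear over 0.10 e less charge, signs aside, at the transition state, acetonitrile in the conductor-like model lowers the barrier in 31, leaves it about the same in 35 and raises it in 34: this step is one of the 34 with the higher barrier; in SMD acetonitrile raises this step's barrier.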